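At the reactant end of the path every labelled atom stands where the drawing puts it, and the drawing is all there is to go on: `[H]/N=[CH:4]/[CH:9](N)[CH2:8][C:7](C)=O>>[H]/N=[CH:4]/[CH2:8][CH:9](N)[C:7](C)=O`. Read the left side with care. C4 is the imine carbon, doubly bonded to nitrogen, and it is joined to C9. C9 carries the amino group and is joined to C8, a methylene carbon. C8 is joined to C7, the carbonyl carbon, which also bears a methyl group. Now read the right side and take nothing from the look of the formula. C4 is joined to C8, and C9, still bearing its amino group, is joined to C7. So C8 and C9 stay bonded to each other and exchange their outer partners. Two bonds form, C9-C7 and C8-C4. Two break, C9-C4 and C8-C7. No hydrogen changes its carbon. At the transition state the reacting atoms form a ring of four atoms.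

Before any number is accepted, its terms have to be plain. By bond order is meant the Wiberg bond order in the IAO basis. The level is B3LYP-D3(BJ)/def2-SVP in the gas phase and the energies are given in electronic energy, unless something else is named; a barrier is counted from the minimum at the reactant end of the path.

How long are C9-C7, C8-C4, C9-C4 and C8-C7 at the opening of the climb? At 3% of the stretch of the path in which the bonds change the electronic energy at B3LYP-D3(BJ)/def2-SVP in the gas phase is 49.4 kcal/mol above the minimum at the reactant end of the path, with C9-C7 at 2.07 Å (bond order 0.14), C8-C4 at 1.98 Å (0.20), C9-C4 at 1.47 Å (0.99), C8-C7 at 1.45 Å (1.04).

Where does the transition state lie? The transition state comes at 48% of the stretch of the path in which the bonds change. And how far have the bond changes come there? Judged by how far the bond changes have come at the transition state, 49% on average (under 40% early, over 60% late), the transition state is central; the per cent of the stretch says where it lies on the way, which is another measure. How high is that saddle point? The calculation finds a barrier in electronic energy above the minimum at the reactant end of the path at B3LYP-D3(BJ)/def2-SVP in the gas phase that comes to 93.4 kcal/mol. Beside it stands a barrier in electronic energy above the minimum at the reactant end of the path at ωB97M-V/def2-TZVP//B3LYP-D3(BJ)/def2-SVP in the gas phase that comes to 98.0 kcal/mol.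

Do the bonds at C8 and C9 change together or one after the other? Along the path C8-C4 changes before C9-C4, and along the path C9-C7 changes before C8-C7. And at C8 alone, where C8-C4 and C8-C7 share an atom? Along the path C8-C7 lags behind C8-C4. Which numbers stand behind that order? C8-C4 reaches half of its change at 33% of the stretch of the path in which the bonds change, and C8-C7 reaches half of its change at 70% of that stretch. What of the other pair, C9-C7 and C9-C4? C9-C7 reaches half of its change at 41% of that stretch, and C9-C4 reaches half of its change at 54% of that stretch. The path has a single stage.

What remains of C9-C4 and C8-C7 at the next point to inspect? At 49% of the stretch of the path in which the bonds change the electronic energy at B3LYP-D3(BJ)/def2-SVP in the gas phase is 93.3 kcal/mol above the minimum at the reactant end of the path, with C9-C7 at 1.72 Å (bond order 0.59), C8-C4 at 1.64 Å (0.73), C9-C4 at 1.73 Å (0.57), C8-C7 at 1.63 Å (0.72). The point at 49% of that stretch is not the path's end: its energy stands 93.4 kcal/mol above the minimum at the product end of the path. The calculation gives a -0.1 kcal/mol reaction energy in electronic energy between the minima at the two ends of the path at B3LYP-D3(BJ)/def2-SVP in the gas phase.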